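`CC(C)(C)c1ccc[c:1]([O:8][C:6](C)=[S:7])c1>>CC(C)(C)c1ccc[c:1]([S:7][C:6](C)=[O:8])c1`

`C[C:6](=[S:7])[O:8][c:1]1cccc(C=O)c1>>C[C:6]([S:7][c:1]1cccc(C=O)c1)=[O:8]`

The two reactions drawn here belong to one class: read from left to right, each is a 1,3 shift of an aryl group from oxygen to sulfur in O-aryl thiono compounds.

What stays the same in both reactions is the reacting core: a benzene ring whose carbon C1 carries O8, with O8 joined to C6, and C6 carrying a methyl group and a double bond to S7. In the tert-butyl member and the formyl member alike, C1-S7 forms and C1-O8 breaks, so the ring passes from oxygen to sulfur and C6 stays bonded to both. O8-C6 rises to a double bond, and C6-S7 drops to a single bond. The one group that differs is the ring substituent. The tert-butyl member carries a tert-butyl group, and the formyl member carries a formyl group, a carbon bearing one hydrogen and a double-bonded oxygen. Each group sits meta to C1: one ring carbon stands between C1 and the carbon that carries the group. The group is therefore neither on an atom that gains or loses a bond nor next to one. Each product is a thioester: C1 carries S7, S7 is joined to C6, and C6 carries the methyl group and a double bond to O8. The tert-butyl or formyl group stays in its meta position.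

The energies at both levels rest on the geometries optimised at B3LYP-D3(BJ)/def2-SVP; the numbers compared are electronic energies in the gas phase; the zero of both barriers is the reactant at its lowest located minimum; at 1.0 kcal/mol or less a gap counts as too close to call. At B3LYP-D3(BJ)/def2-SVP the barrier is 42.2 kcal/mol for the tert-butyl member and 40.9 kcal/mol for the formyl member: the two lie 1.3 kcal/mol apart, and the formyl member has the lower barrier. At B3LYP-D3(BJ)/def2-TZVP the calculation gives 40.1 kcal/mol for the tert-butyl member and 38.9 kcal/mol for the formyl member: the formyl member has the lower barrier, by 1.2 kcal/mol. Between B3LYP-D3(BJ)/def2-SVP and B3LYP-D3(BJ)/def2-TZVP the two barriers move by -2.1 kcal/mol (the tert-butyl member) and -2.0 kcal/mol (the formyl member); the gap, the formyl member's barrier less the tert-butyl member's, goes from -1.3 kcal/mol to -1.2 kcal/mol: a move of 0.1 kcal/mol. Across 177 counted pairs of 162 reactions in this class, 2.2 kcal/mol is the median size of a barrier's move and 0.1 kcal/mol that of a gap's; eight of ten gaps move by 0.3 kcal/mol or less; of the 48 pairs with a called gap at B3LYP-D3(BJ)/def2-SVP the order is the same at B3LYP-D3(BJ)/def2-TZVP for 43, the other way round for none and too close to call for 5; this pair is among those counted. With a further pair of the class in view, the gap at B3LYP-D3(BJ)/def2-SVP stands for the gap at B3LYP-D3(BJ)/def2-TZVP, give or take 0.3 kcal/mol in eight cases of ten; against a gap's 0.1 kcal/mol, a barrier's own median move is 2.2 kcal/mol: twice as much or more; how true either level is lies outside these numbers. This pair's own move of the gap, 0.1 kcal/mol, lies within the 0.3 kcal/mol that covers eight cases of ten; the order of the two holds, with the formyl member the lower at B3LYP-D3(BJ)/def2-SVP as at B3LYP-D3(BJ)/def2-TZVP.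

How often such an estimate holds was counted on some computed cases of the class; for further cases it may hold less often.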